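Which bonds change in `FC[C:8]#[CH:5].C[S:7][OH:9]>>C[S@:7]([C:8](CF)=[CH2:5])=[O:9]`, and what becomes of its barrier between two kinds of calculation?

C5-H9 and C8-S7 have to form, and O9-H9 has to break. The step drawn here, read from left to right, is a syn addition of a sulfenic acid to an alkyne over five centres, giving the vinyl sulfoxide. The alkyne is terminal: C5 carries one hydrogen, and C8 carries a fluoromethyl group. The sulfenic acid has a methyl group and O9 on S7, and O9 carries H9. In the vinyl sulfoxide, C5 is a methylene end with two hydrogens, and C8 bears the fluoromethyl group and S7. C5-C8 is drawn double there, where the alkyne has it triple. S7 now bears C8, its methyl group and a double bond to O9, with one definite configuration drawn at sulfur.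

Geometries from B3LYP-D3(BJ)/def2-SVP; on them electronic energies in the gas phase, barriers from the separated molecules. This step's barrier reads 6.2 kcal/mol at B3LYP-D3(BJ)/def2-SVP and 7.4 kcal/mol at B3LYP-D3(BJ)/def2-TZVP, a move by +1.2 kcal/mol. The median move among 338 steps of its class computed alike is +1.7 kcal/mol; the middle eight tenths reach from +1.2 kcal/mol to +2.8 kcal/mol: this step lies at the lower edge of that span. The class's median added to the barrier at B3LYP-D3(BJ)/def2-SVP estimates the barrier at B3LYP-D3(BJ)/def2-TZVP for a next step computed alike, 1.1 kcal/mol being the allowance: in eight of ten cases or more a counted step stayed within the allowance. The bare distance between this step's two barriers is 1.2 kcal/mol; once the median is added the distance is 0.5 kcal/mol (the sum: 7.9 kcal/mol): within the allowance. This step is itself among the 338 steps counted.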